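Start with what is drawn. The reactant `C[CH2:5]CC(C)(C)[CH:2]=[O:6]` is an aldehyde whose carbonyl carbon C2 hangs on a quaternary carbon bearing two methyl groups. From that quaternary carbon a methylene leads on to C5, which carries a methyl group, H5 and one further hydrogen. The carbonyl oxygen is O6. With labels the step is `CC(C)(C[CH2:5]C)[CH:2]=[O:6]>>CC1(C)C[CH:5](C)[CH:2]1[OH:6]`. The product `C[CH:5]1CC(C)(C)[CH:2]1[OH:6]` is a four-membered carbon ring with a hydroxyl group on C2 and the methyl-bearing C5 next to it. Reading the two drawings against each other, C5-C2 forms and closes the ring. O6-H5 forms and gives the hydroxyl group. C5-H5 breaks. C2-O6 drops to a single bond. The four reacting atoms C5, C2, O6 and H5 make a ring of four atoms at the transition state.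

What would one expect from these drawings alone? The forecaster reasoned that an ordinary carbon-hydrogen bond with no pi system beside it should be costly to break while a small ring closes, so it expected a high barrier. The forecaster thought the two methyl groups on the quaternary carbon would bring C5 and C2 near each other, and it thought the methyl group on C5 would ease the departure of H5 slightly. On the sequence, the forecaster argued that the carbonyl carbon should draw C5 in and build partial bonding before the hydrogen moves, and that the oxygen would then pull H5 across. It therefore expected the ring bond to change before the oxygen-hydrogen bond, in two stages through a single transition state. The forecaster judged the step to be endothermic, and it expected a late transition state.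

Now walk the path from the reactant end. Two conventions are needed for that. On energies: unless something else is named, an energy here is an electronic energy at B3LYP-D3(BJ)/def2-SVP in the gas phase, and a barrier is counted from the minimum at the reactant end of the path. On bonding: by bond order is meant the Wiberg bond order in the IAO basis.

The place to begin is the start of the stretch, with an eye on the gap between the two carbons and on where H5 stands relative to O6. The calculation gives that at 3% of the stretch of the path in which the bonds change the electronic energy at B3LYP-D3(BJ)/def2-SVP in the gas phase is 32.3 kcal/mol above the minimum at the reactant end of the path, with C5-C2 at 2.26 Å (bond order 0.04), O6-H5 at 1.88 Å (0.00), C5-H5 at 1.09 Å (0.84).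

Next, look at the top of the climb and ask whom H5 belongs to there, and what has become of the ring bond. According to the calculation, at 67% of that stretch the energy is 86.3 kcal/mol, with C5-C2 at 1.91 Å (bond order 0.48), O6-H5 at 1.33 Å (0.25), C5-H5 at 1.49 Å (0.22).

How high is that top as a barrier? The calculation gives a barrier of 86.3 kcal/mol in electronic energy above the minimum at the reactant end of the path at B3LYP-D3(BJ)/def2-SVP in the gas phase. On the same geometries the second method gives a barrier of 85.3 kcal/mol in electronic energy above the minimum at the reactant end of the path at ωB97M-V/def2-TZVP//B3LYP-D3(BJ)/def2-SVP in the gas phase. On the height: the blind forecast of 50.0 kcal/mol for the barrier in electronic energy above the minimum at the reactant end of the path at B3LYP-D3(BJ)/def2-SVP in the gas phase came out 36.3 kcal/mol too low.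

Where on the way does the transition state sit? On its position: the blind forecast that the transition state would be late does not hold: judged by how far the bond changes have come, the transition state is central.

Do the bonds change in separate phases? On the shape of the path: the forecast that the path would run in two stages does not hold: along the path the bonds change in one stage.

That leaves the question of which of the two new bonds comes along when. On the sequence: the forecast that C5-C2 would change before O6-H5 along the path has the numbers leaning its way: the bond orders at the transition state put C5-C2 ahead, though the lead is not wide enough on every measure for a firm call.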